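On seeing `C(=C\C1=CC2C([C@@H]([C@](C(C=2Cl)=O)(C)O)/[CH:7]=[C:9](/[O:1][CH2:3][CH:5]=[CH2:6])[C@H]([C@H](C)O)C)=CO1)/[C@H](CC)C>>CC[C@@H](/C=C/C1OC=C2[C@@H]([C@@](O)(C)C(=O)C(Cl)=C2C=1)[C@H:7]([CH2:6][CH:5]=[CH2:3])[C:9](=[O:1])[C@@H](C)[C@H](C)O)C`, the forecaster thought that the step should gain a carbonyl group and give off energy.

The reaction is the Claisen rearrangement of an allyl enol ether.

In the reactant, O1 joins C9 to the allyl chain of C3, C5 and C6, and C9 is double-bonded to C7. C7 also carries a carbon of the bicyclic core, and C9 carries a branched chain with a hydroxyl group on it. C6 is the bare methylene end of the allyl chain. As drawn, C6-C7 forms and C3-O1 breaks. C9-C7 falls to a single bond and O1-C9 rises to a double bond, so a ketone appears at C9. C5-C3 becomes double and C6-C5 becomes a single bond, so C3 becomes the end of a new terminal alkene.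

The forecaster reasoned that the gain of a carbonyl group should make the transition state somewhat early, with bond breaking ahead of bond making. It thought that the branched group on C9 should lower the barrier slightly below the parent value. It argued that C7 should cost some energy, since the new bond there would make a tertiary centre near a quaternary carbinol carbon. It reasoned that the unsubstituted C6 should approach fairly easily. The forecaster thought that the hydroxyl groups might give O1 modest help as it gained negative charge. The forecaster concluded that the barrier should end up a little below the parent value. For the geometry, it expected a clear stretch in C3-O1. It thought that C6-C7 should stay long, since the substituted C7 would delay the new bond.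

Both energies and geometries were produced by OrbMol v2, a neural network potential.

Here the measure is gas-phase electronic energy, from the minimum at the start of the path, if nothing else is said.

What does the climb cost? This step needs a 34.9 kcal/mol barrier, and the blind guess of 27.0 kcal/mol for the barrier turned out 7.9 kcal/mol too low. The energy balance of the step is a -14.6 kcal/mol reaction energy from one end of the path to the other. The barrier comes from one starting conformer.

Now the bonds themselves. Here the bond orders are Wiberg values, from GFN2-xTB. For the two bonds drawn as changing, the calculation yields C6-C7 with a bond order of 0.34 at the saddle and C3-O1 with a bond order of 0.49. On the enol side, the molecule has C9-C7 with a bond order of 1.44 and O1-C9 with a bond order of 1.36. On the allyl side, it has C5-C3 with a bond order of 1.35 and C6-C5 with a bond order of 1.55.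

Take the breaking bond next. The reactant has C3-O1 measuring 1.42 Å at the path's start. Beside that stands C3-O1 measuring 1.85 Å at the saddle, and the guess of 1.95 Å for C3-O1 turned out 0.10 Å too long.

Now the new bond. The product has C6-C7 at 1.54 Å at the path's end. Then comes C6-C7 measuring 2.21 Å in the transition state, and the forecast of 2.35 Å for C6-C7 was 0.14 Å too long. The potential aims to copy ωB97M-V/def2-TZVPD. The energy of the saddle point was lowered by three tenths of a kcal/mol, a shift fitted to DFT on like steps.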